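`C[C:8]1(N)C[C:7]1(N)[CH:4]=O`

Let us start with the ring of four atoms in which the bonds change at the saddle point: H4, C4, C7 and C8. We draw the starting material, `C[C:8]1(N)C[C:7]1(N)[CH:4]=O`, and mark the three carbons. C4 is the aldehyde carbon and carries H4. C4 is bonded to C7, a carbon of the three-membered ring that also bears an amino group. C7 is bonded to C8, the neighbouring ring carbon with a methyl group and the other amino group.

Now the product, `C[CH:8](N)C[C:7](N)=[C:4]=O`. H4 has left the aldehyde carbon and sits on C8. Reading the two drawings side by side, C4-H4 breaks and C8-H4 forms. C8-C7 breaks, so the small carbon ring is opened into a chain. C7-C4 rises to a double bond, and with the carbonyl oxygen still on C4 we have a cumulated unit at the end of the chain. The methylene carbon still links C7 and C8 and keeps the skeleton in one molecule.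

So we have one hydrogen passed across, one carbon-carbon bond given up, and all of it in one step. What do we want to know? How high is the saddle point above the starting aldehyde? Where does the open-chain product lie relative to it? And how far does the answer depend on the level at which we ask?

We need a convention for that: energies are given in electronic energy at B3LYP-D3(BJ)/def2-SVP in the gas phase, unless something else is named, and a barrier is counted from the minimum at the reactant end of the path. The saddle point and the minima on both sides were optimised there, and every other level is a single point on those structures.

At the geometry's own level, the calculation finds a 35.3 kcal/mol barrier in electronic energy above the minimum at the reactant end of the path at B3LYP-D3(BJ)/def2-SVP in the gas phase. For the product side we write down a 7.1 kcal/mol reaction energy in electronic energy between the minima at the two ends of the path at B3LYP-D3(BJ)/def2-SVP in the gas phase.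

We begin with the closest relative by name. Here we get a 35.1 kcal/mol barrier in electronic energy above the minimum at the reactant end of the path at B3LYP/def2-SVP//B3LYP-D3(BJ)/def2-SVP in the gas phase. Against the starting column, going from B3LYP-D3(BJ)/def2-SVP to B3LYP/def2-SVP//B3LYP-D3(BJ)/def2-SVP, in electronic energy in the gas phase, moves the barrier, counted from the minimum at the reactant end of the path, by 0.2 kcal/mol, which counts as about the same. The product end comes out as a 6.2 kcal/mol reaction energy in electronic energy between the minima at the two ends of the path at B3LYP/def2-SVP//B3LYP-D3(BJ)/def2-SVP in the gas phase.

Next on the board, the computed climb is a 44.7 kcal/mol barrier in electronic energy above the minimum at the reactant end of the path at M06-2X/def2-TZVP//B3LYP-D3(BJ)/def2-SVP in the gas phase. In the shift column, going from B3LYP-D3(BJ)/def2-SVP to M06-2X/def2-TZVP//B3LYP-D3(BJ)/def2-SVP, in electronic energy in the gas phase, raises the barrier, counted from the minimum at the reactant end of the path, by 9.4 kcal/mol. Beside it stands a 6.7 kcal/mol reaction energy in electronic energy between the minima at the two ends of the path at M06-2X/def2-TZVP//B3LYP-D3(BJ)/def2-SVP in the gas phase.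

One level remains, and for the opening of the ring it yields a 43.2 kcal/mol barrier in electronic energy above the minimum at the reactant end of the path at ωB97M-V/def2-TZVP//B3LYP-D3(BJ)/def2-SVP in the gas phase. Its product end is a 5.7 kcal/mol reaction energy in electronic energy between the minima at the two ends of the path at ωB97M-V/def2-TZVP//B3LYP-D3(BJ)/def2-SVP in the gas phase. For the final entry, going from B3LYP-D3(BJ)/def2-SVP to ωB97M-V/def2-TZVP//B3LYP-D3(BJ)/def2-SVP, in electronic energy in the gas phase, raises the barrier, counted from the minimum at the reactant end of the path, by 8.0 kcal/mol.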